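What happens to this molecule in its step, how far is the barrier corrected, and what margin do I keep on a further step of the same sort?

The ring of atoms in which the bonds change exists at the saddle point of this reaction, `[H]/N=[C:7](/N)[CH:3](N)/[C:5](C)=[CH:2]\[CH3:9]>>C/[C:5]([CH:2]=[CH2:9])=[CH:3]/N.[H]/N=[CH:7]/N`, and it has six members: H9, C7, C3, C5, C2 and C9. In this step, as in every member of its class, a carbon-hydrogen bond forms, a carbon-carbon bond breaks, a carbon-hydrogen bond breaks, two carbon-carbon single bonds become double bonds and a carbon-carbon double bond becomes a single bond; the members are steps that start from one molecule, all from two public data sets and recomputed here. Of a structure only the changing bonds, and which of them have an atom in common, decide on membership; 9 non-hydrogen atoms is the largest member's size.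

The one starting molecule is an open chain. C7 is an amidine carbon: it carries an imine nitrogen and an amino group, and its third neighbour is C3. C3 carries an amino group and one hydrogen, and it links C7 to C5. C5 bears a methyl group and is double-bonded to C2. C2 bears one hydrogen and is joined to C9, the carbon of a second methyl group, and H9 is one of the three hydrogens on C9.

The C9-H9 bond breaks and the C7-H9 bond forms, with H9 as the atom common to both. The C3-C7 bond breaks as well, and the one molecule becomes two. C9-C2 rises to a double bond, C5-C2 drops to a single bond, and C3-C5 rises to a double bond. The products are the amidine `[H]/N=[CH:7]/N`, with C7 now bearing the former H9, and the diene `[CH2:9]=[CH:2]/[C:5](C)=[CH:3]\N`, whose C9 is a methylene end and whose C3 holds its amino group on a double bond.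

In this class one molecule passes through the saddle point; level, geometries and harmonic frequencies: B3LYP-D3(BJ)/def2-SVP; an ideal gas, 298.15 K, 1 atm; barriers count from the minimum at the reactant end of the path. To reach a free energy of activation the electronic barrier is corrected for zero-point energy, for thermal enthalpy and, through minus the temperature times its change, for entropy. This step's barrier: 62.5 kcal/mol in electronic energy, 58.2 kcal/mol in free energy; the correction is -4.3 kcal/mol. 30 steps of the class are counted: their median correction is -4.2 kcal/mol, and four of five run from -5.5 kcal/mol to -2.7 kcal/mol; this step's correction lies inside that range. A margin of 1.5 kcal/mol around the electronic barrier less 4.2 kcal/mol took in at least four in five of these steps: keep it for a further step. Here: 58.3 kcal/mol with the median correction, 58.2 kcal/mol by the calculation: 0.1 kcal/mol apart, inside the margin. On the same geometries the more reliable ωB97M-V/def2-TZVP gives this step an electronic barrier of 70.6 kcal/mol.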